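`C[C:4]#[C:5]C.C[S:1][OH:3]>>C/[CH:4]=[C:5](\C)[S@@:1](C)=[O:3]`

`C[C:4]#[C:5]C.C[Si](C)(C)C[S:1][OH:3]>>C[Si](C)(C)C[S@:1](/[C:5](C)=[CH:4]/C)=[O:3]`

The two reactions shown share their class: either one, taken from left to right as drawn, is a syn addition of a sulfenic acid to an alkyne over five centres, giving the vinyl sulfoxide.

Same in both reactions: the left-hand side is the alkyne, with C4 and C5 joined by a triple bond and a methyl group on each, plus a sulfenic acid whose S1 carries O3, with H3 on O3. The right-hand side is a single molecule made of both partners. New on the right: C4-H3 and C5-S1. Gone: O3-H3. C4-C5, triple on the left, is drawn double on the right, and the sulfur-oxygen bond, single on the left, is drawn double as well.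

The one group that changes from member to member is the substituent on S1: a methyl group in the methyl member, a (trimethylsilyl)methyl group in the (trimethylsilyl)methyl member. On both sides of each reaction it stands directly on S1, an atom whose bonds change, attached through a carbon. On the right-hand side that carbon is two bonds from C5 and two from O3. In the (trimethylsilyl)methyl member it is a methylene carbon, and the silicon with its three methyl groups is bonded to it, two bonds from S1.

A difference of 1.0 kcal/mol or less is too close to call; above that, the lower reaction energy is the more negative or less positive one; for both members the reaction energy is taken between the separate, relaxed molecules of the two sides, right-hand side less left-hand side; the four reaction energies are electronic energies, computed for the gas phase; the same structures, those optimised at B3LYP-D3(BJ)/def2-SVP, are used at both levels.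

Taken at B3LYP-D3(BJ)/def2-SVP, the reaction energy is -22.5 kcal/mol in the methyl member's case and -24.9 kcal/mol in the (trimethylsilyl)methyl member's, so that the (trimethylsilyl)methyl member lies 2.4 kcal/mol lower.

The methyl member has a reaction energy of -28.8 kcal/mol at B3LYP-D3(BJ)/def2-TZVP, the (trimethylsilyl)methyl member one of -30.4 kcal/mol, so that the (trimethylsilyl)methyl member lies 1.6 kcal/mol lower.

Run the (trimethylsilyl)methyl member's reaction forwards and the methyl member's backwards, on paper: the energy of that exchange is the (trimethylsilyl)methyl member's reaction energy less the methyl member's.

The methyl member's reaction energy shifts by -6.3 kcal/mol between B3LYP-D3(BJ)/def2-SVP and B3LYP-D3(BJ)/def2-TZVP; the (trimethylsilyl)methyl member's shifts by -5.5 kcal/mol; with its sign, the difference is -2.4 kcal/mol before and -1.6 kcal/mol after the change, 0.8 kcal/mol apart.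

The count for this class covers 279 pairs built from 200 reactions: signs aside, the median is 5.9 kcal/mol for a reaction energy's shift and 0.5 kcal/mol for a difference's change, and 1.2 kcal/mol bounds the change in eight pairs out of ten; of 191 pairs with a lower member at B3LYP-D3(BJ)/def2-SVP, that member is still the lower at B3LYP-D3(BJ)/def2-TZVP in 155, the other one in none, and the call is too close in 36; the pairs counted for the class include this pair.

Looking ahead to the next pair of this class, the difference at B3LYP-D3(BJ)/def2-SVP is kept as the estimate at B3LYP-D3(BJ)/def2-TZVP, with 1.2 kcal/mol either way covering eight cases out of ten; of the 191 ranked pairs the ranking survives in 155; for a single reaction energy the median shift is 5.9 kcal/mol: at least twice a difference's 0.5 kcal/mol; the accuracy of either level is not what these counts test.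

Carried over unchanged, this pair's difference would be off by 0.8 kcal/mol, within the 1.2 kcal/mol allowed; at B3LYP-D3(BJ)/def2-SVP as at B3LYP-D3(BJ)/def2-TZVP, the lower reaction energy belongs to the (trimethylsilyl)methyl member.

How often such an estimate holds was counted on some computed cases of the class; for further cases it may hold less often.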